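Notes to self, groups first: in `C[C@@:8]1(CC#N)[CH2:4][O:6][C:9]1=O>>C[C:8](CC#N)=[CH2:4].O=[C:9]=[O:6]` C8 carries a methyl group and a cyanomethyl group, and C9 carries the carbonyl oxygen. The step drawn here, read from left to right, is a loss of carbon dioxide from a beta-lactone ([2+2] cycloreversion to an alkene). The reactant is a lactone whose four-membered ring holds three carbons and one oxygen. In that ring C4 and C9 flank O6, and both are bonded to C8. C4 is a methylene carbon, and C8 is a stereocentre as drawn. The product side has two separate molecules: a nitrile that also carries an alkene, and carbon dioxide. C8-C9 breaks. C4-O6 breaks. C8-C4 rises to a double bond, so C4 becomes the methylene end of the alkene, with C8 as its other carbon. O6-C9 rises to a double bond, so C9 ends up bearing two oxygens: O6 and the carbonyl oxygen.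

Electronic energies in the gas phase are used throughout; a reaction energy is the difference between the separate, relaxed molecules of the two sides; one set of geometries, optimised at B3LYP-D3(BJ)/def2-SVP, serves both levels. The reaction energy of this step is -12.1 kcal/mol at B3LYP-D3(BJ)/def2-SVP, -17.5 kcal/mol at B3LYP-D3(BJ)/def2-TZVP; the shift is -5.4 kcal/mol. Within the class, over 172 counted steps, the shift has its median at -6.0 kcal/mol; -6.7 kcal/mol to -5.1 kcal/mol holds eight of ten; this step, one of those counted, lies inside that span. For a further step in this class, take 6.0 kcal/mol off its reaction energy at B3LYP-D3(BJ)/def2-SVP to estimate the one at B3LYP-D3(BJ)/def2-TZVP, give or take 0.9 kcal/mol, that span's farthest reach from its median; such a margin covers the move from one level to the other and says nothing of the error left at the second. This step by the rule: -12.1 kcal/mol less 6.0 kcal/mol comes to -18.1 kcal/mol; the value computed at B3LYP-D3(BJ)/def2-TZVP is -17.5 kcal/mol; the two values lie 0.6 kcal/mol apart, inside the margin.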